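Question: what does "the barrier" mean for the addition of `[CH2-:5]/[N+:1](C)=[CH:6]\C#N` to `[CH2:9]=[CH:3]C(=O)OC`, which gives `COC(=O)[C@H]1C[C@H](C#N)N(C)C1`?

As drawn, C6 carries a cyano group and N1 a methyl group, while C5 is a bare methylene end with the formal negative charge. In the alkene, C3 bears the ester group and C9 is an unsubstituted methylene. C6-C9 forms and C5-C3 forms, so a five-membered ring closes. The shape of the transition state is endo, with the acrylate s-cis.

From the structures one would expect an easy climb. The forecaster reasoned that the charged three-atom unit donates readily into an alkene made electron-poor by its ester group. It reasoned that the cyano group steadies the separate ylide, so that the climb should gain a little height and the energy release should be trimmed. The forecaster argued that two strong single bonds are bought with two pi bonds and that the charge separation is given up, so the product should lie well below the reactants.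

For what follows, energies are given in electronic energy at ωB97M-V/def2-TZVP//B3LYP-D3(BJ)/def2-SVP in the gas phase, unless something else is named, and a barrier is counted from the separated molecules. The saddle point then comes with a -5.1 kcal/mol barrier in electronic energy above the separated molecules at ωB97M-V/def2-TZVP//B3LYP-D3(BJ)/def2-SVP in the gas phase. On this height, the blind forecast of 7.0 kcal/mol for the barrier in electronic energy above the separated molecules at ωB97M-V/def2-TZVP//B3LYP-D3(BJ)/def2-SVP in the gas phase was 12.1 kcal/mol too high. The whole step has a reaction energy of -63.3 kcal/mol in electronic energy between the separate, relaxed molecules of the two sides at ωB97M-V/def2-TZVP//B3LYP-D3(BJ)/def2-SVP in the gas phase. The blind forecast of -46.0 kcal/mol for the reaction energy in electronic energy between the separate, relaxed molecules of the two sides at ωB97M-V/def2-TZVP//B3LYP-D3(BJ)/def2-SVP in the gas phase was 17.3 kcal/mol too high.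

Now the kind of energy. As a start, going from electronic energy to electronic energy with zero-point energy at B3LYP-D3(BJ)/def2-SVP in the gas phase raises the barrier, counted from the separated molecules, by 1.9 kcal/mol. For the next kind, going from electronic energy to enthalpy at B3LYP-D3(BJ)/def2-SVP in the gas phase raises the barrier, counted from the separated molecules, by 1.1 kcal/mol. The harmonic treatment leads to a 10.3 kcal/mol barrier in free energy (harmonic, 1 atm) above the separated molecules at ωB97M-V/def2-TZVP//B3LYP-D3(BJ)/def2-SVP in the gas phase. After Grimme, each vibration's entropy is placed between that of a harmonic oscillator and that of a free rotor, closer to the rotor the softer the vibration, while zero-point energy and enthalpy stay harmonic. With it the same saddle point has a 10.6 kcal/mol barrier in free energy (low modes after Grimme, 1 atm) above the separated molecules at ωB97M-V/def2-TZVP//B3LYP-D3(BJ)/def2-SVP in the gas phase. Changing the standard state yields an 8.7 kcal/mol barrier in free energy (low modes after Grimme, 1 M) above the separated molecules at ωB97M-V/def2-TZVP//B3LYP-D3(BJ)/def2-SVP in the gas phase.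

Finally the level of theory: keeping the structures of the saddle point and of the minima on both sides as B3LYP-D3(BJ)/def2-SVP gave them, the barrier in electronic energy above the separated molecules in the gas phase is -8.5 kcal/mol at B3LYP-D3(BJ)/def2-SVP, -6.9 kcal/mol at PBE0-D3(BJ)/def2-TZVP, -3.2 kcal/mol at ωB97X-D/def2-TZVP and -5.1 kcal/mol at ωB97M-V/def2-TZVP. Against the geometry's own level, going from B3LYP-D3(BJ)/def2-SVP to PBE0-D3(BJ)/def2-TZVP//B3LYP-D3(BJ)/def2-SVP, in electronic energy in the gas phase, raises the barrier, counted from the separated molecules, by 1.6 kcal/mol. Likewise, going from B3LYP-D3(BJ)/def2-SVP to ωB97X-D/def2-TZVP//B3LYP-D3(BJ)/def2-SVP, in electronic energy in the gas phase, raises the barrier, counted from the separated molecules, by 5.3 kcal/mol.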